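Notes to self on this step. What sits on the reacting atoms, as drawn: `[CH:7]#[N+:9][NH-:5].C[C:8]#[C:2]C1CCC1>>C[c:8]1[nH:5][n:9][cH:7][c:2]1C1CCC1`. In `[CH:7]#[N+:9][NH-:5]`, C7 bears one hydrogen, N5 bears one hydrogen and the formal negative charge, and N9 between them bears the formal positive charge. In `C[C:8]#[C:2]C1CCC1`, C8 bears a methyl group and C2 bears a cyclobutyl group. As drawn, from left to right, this step is a 1,3-dipolar cycloaddition of a nitrile imine to an alkyne. C7-C2 and N5-C8 are the two new bonds. The product `C[c:8]1[nH:5][n:9][cH:7][c:2]1C1CCC1` has a ring of five atoms, with the methyl group on C8, the cyclobutyl group on C2 and hydrogens on N5 and C7.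

From the structures one would expect a reactive, high-energy dipole and a low barrier. The forecaster reasoned that the alkyl groups on both alkyne carbons would push the barrier up from that of plain acetylene. The forecaster expected a strongly downhill step. It reasoned that two pi bonds would be exchanged for two new sigma bonds. It thought that the new ring would add stabilization and that the charge-separated dipole would be consumed.

So how high is the climb? What follows is electronic energy at ωB97M-V/def2-TZVP on geometries from B3LYP-D3(BJ)/def2-SVP in the gas phase, with each barrier counted from the separated molecules, wherever nothing else is named. The calculation arrives at an 11.3 kcal/mol barrier at ωB97M-V/def2-TZVP//B3LYP-D3(BJ)/def2-SVP in the gas phase, in electronic energy, above the separated molecules. The blind forecast of 11.0 kcal/mol for the barrier in electronic energy above the separated molecules at ωB97M-V/def2-TZVP//B3LYP-D3(BJ)/def2-SVP in the gas phase lies 0.3 kcal/mol under the calculated value and counts as a hit.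

Now the kinds of energy. Zero-point energy is the vibrational energy that a molecule keeps even at absolute zero. With it included, the step shows a 12.3 kcal/mol barrier at ωB97M-V/def2-TZVP//B3LYP-D3(BJ)/def2-SVP in the gas phase, in electronic energy with zero-point energy, above the separated molecules. Enthalpy comes next, with an 11.8 kcal/mol barrier at ωB97M-V/def2-TZVP//B3LYP-D3(BJ)/def2-SVP in the gas phase, in enthalpy, above the separated molecules. Free energy brings a 24.5 kcal/mol barrier at ωB97M-V/def2-TZVP//B3LYP-D3(BJ)/def2-SVP in the gas phase, in free energy (harmonic, 1 atm), above the separated molecules. The treatment of the low modes gives a 24.4 kcal/mol barrier at ωB97M-V/def2-TZVP//B3LYP-D3(BJ)/def2-SVP in the gas phase, in free energy (low modes after Grimme, 1 atm), above the separated molecules. The other standard state comes with a 22.6 kcal/mol barrier at ωB97M-V/def2-TZVP//B3LYP-D3(BJ)/def2-SVP in the gas phase, in free energy (harmonic, 1 M), above the separated molecules and a 22.5 kcal/mol barrier at ωB97M-V/def2-TZVP//B3LYP-D3(BJ)/def2-SVP in the gas phase, in free energy (low modes after Grimme, 1 M), above the separated molecules.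

Next, hold the geometries and change the level. Keeping the structures of the saddle point and of the minima on both sides as B3LYP-D3(BJ)/def2-SVP gave them, the barrier in electronic energy above the separated molecules in the gas phase is 8.4 kcal/mol at B3LYP-D3(BJ)/def2-SVP, 12.8 kcal/mol at B3LYP/6-31G(d), 8.1 kcal/mol at PBE0-D3(BJ)/def2-SVP, 11.5 kcal/mol at ωB97X-D/6-311+G(d,p) and 11.3 kcal/mol at ωB97M-V/def2-TZVP. Counting from the level of the geometry, going from B3LYP-D3(BJ)/def2-SVP to B3LYP/6-31G(d)//B3LYP-D3(BJ)/def2-SVP, in electronic energy in the gas phase, raises the barrier, counted from the separated molecules, by 4.4 kcal/mol. In the same way, going from B3LYP-D3(BJ)/def2-SVP to ωB97X-D/6-311+G(d,p)//B3LYP-D3(BJ)/def2-SVP, in electronic energy in the gas phase, raises the barrier, counted from the separated molecules, by 3.1 kcal/mol. For the remaining level, going from B3LYP-D3(BJ)/def2-SVP to PBE0-D3(BJ)/def2-SVP//B3LYP-D3(BJ)/def2-SVP, in electronic energy in the gas phase, moves the barrier, counted from the separated molecules, by 0.3 kcal/mol: the two values count as about the same.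

Solvent comes last. For acetonitrile, at B3LYP-D3(BJ)/def2-SVP, in electronic energy, a conductor-like polarizable continuum model of acetonitrile in place of the gas phase raises the barrier, counted from the separated molecules, by 2.5 kcal/mol. The second model of that solvent adds a line of its own: at B3LYP-D3(BJ)/def2-SVP, in electronic energy, the SMD (solvation model based on density) continuum model of acetonitrile in place of the gas phase raises the barrier, counted from the separated molecules, by 1.9 kcal/mol. For toluene, at B3LYP-D3(BJ)/def2-SVP, in electronic energy, a conductor-like polarizable continuum model of toluene in place of the gas phase raises the barrier, counted from the separated molecules, by 1.4 kcal/mol. The second toluene model reads the same way: at B3LYP-D3(BJ)/def2-SVP, in electronic energy, the SMD (solvation model based on density) continuum model of toluene in place of the gas phase raises the barrier, counted from the separated molecules, by 1.1 kcal/mol.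

Where does the step lead? The path ends on a -103.1 kcal/mol reaction energy at ωB97M-V/def2-TZVP//B3LYP-D3(BJ)/def2-SVP in the gas phase, in electronic energy, between the minima at the two ends of the path. The geometry's level has a -99.9 kcal/mol reaction energy at B3LYP-D3(BJ)/def2-SVP in the gas phase, in electronic energy, between the minima at the two ends of the path. The two sides show a -107.9 kcal/mol reaction energy at ωB97M-V/def2-TZVP//B3LYP-D3(BJ)/def2-SVP in the gas phase, in electronic energy, between the separate, relaxed molecules of the two sides. As for the energy of the whole step, the blind forecast of -87.0 kcal/mol for the reaction energy in electronic energy between the separate, relaxed molecules of the two sides at ωB97M-V/def2-TZVP//B3LYP-D3(BJ)/def2-SVP in the gas phase lies 20.9 kcal/mol over the calculated value.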